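The bonds to be made and changed can be read from the labelled reaction `O=c1o[cH:7][cH:5][cH:2][c:8]1F.C[C:1]#[C:6]c1ccccc1>>C[C:1]1=[C:6](c2ccccc2)[C@@H:7]2OC(=O)[C@@:8]1(F)[CH:2]=[CH:5]2`. As drawn, from left to right, this step is a Diels-Alder reaction of a 2-pyrone with an alkyne.

Two new bonds form, C8-C1 and C7-C6, and each joins a ring carbon of the pyrone to a carbon of the alkyne. No bond breaks as drawn: the other changes are changes of bond order among the same carbons.

In the pyrone `O=c1o[cH:7][cH:5][cH:2][c:8]1F`, the six-membered ring holds one oxygen, one carbonyl carbon and four further carbons, which run in the sequence C7, C5, C2, C8. C7 carries a hydrogen and is bonded to the ring oxygen. C8 carries the fluorine and is bonded to the carbonyl carbon. C5 and C2 lie between these two ring positions, and each carries a hydrogen. The two carbons that take up new bonds therefore bear different neighbours.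

In the alkyne `C[C:1]#[C:6]c1ccccc1`, C1-C6 is the triple bond, C1 carries a methyl group and C6 a phenyl group. The pairing as drawn links the methyl-bearing carbon to the fluorine-bearing carbon through C8-C1. It links the phenyl-bearing carbon to the carbon next to the ring oxygen through C7-C6.

In the product `C[C:1]1=[C:6](c2ccccc2)[C@H:7]2[CH:5]=[CH:2][C@:8]1(F)C(=O)O2`, C1-C6 is drawn as a double bond and keeps its methyl and phenyl groups. C2-C5 rises to a double bond, while C8-C2 drops to a single bond and C5-C7 drops to a single bond. C7 now has four neighbours: the ring oxygen, a hydrogen, C5 and C6. C8 also has four: the fluorine, the carbonyl carbon, C1 and C2. The carbonyl carbon and the ring oxygen stay linked to each other and form a lactone bridge between C7 and C8. Beside that bridge run two others, one through C1 and C6 and one through C2 and C5, so three bridges of two atoms each span C7 and C8.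

A path leads from the saddle point down to both ends, the complex of the two partners on one side and this bridged lactone on the other. The question for that path is how far C8-C1 and C7-C6 have come at its saddle point.

Energies are electronic, at B3LYP-D3(BJ)/def2-SVP in the gas phase, counted from the complex of the two partners; how far a bond has come means the share made of its change in Wiberg bond order between the path's two ends. The step has a barrier of 28.5 kcal/mol and a reaction energy of -25.1 kcal/mol. The saddle point in numbers: C8-C1 2.24 Å (bond order 0.31) and C7-C6 2.19 Å (bond order 0.34). On the mean the two forming bonds have come 34% of their way at the saddle point; the 157 steps of its class computed alike show a median of 33%, eight of ten between 31% and 35%: this step lies at the upper edge of that span, within a point of its end. Of these steps the half with a reaction energy of -31.9 kcal/mol or under has its saddle points at a median of 32%, the other half at 34%: in this class the bonds have come less far at the saddle points of the more downhill steps; this step is of the less downhill half. Three classes computed alike, in the order of their median reaction energies, each with that median and with the median of how far the bonds have come at its saddle points: a 1,3-dipolar cycloaddition of a nitrone to an alkyne, 229 steps: -43.2 kcal/mol, 31%; this step's class, 157 steps: -31.9 kcal/mol, 33%; a sulfoxide syn elimination, 65 steps: +1.2 kcal/mol, 50%. Within 2 points of the median of this step's class: there lie eight of ten or more of its steps, and so much a next step of the class has to allow for; less far the more downhill that next step is. At the more reliable ωB97M-V/def2-TZVP the median reaction energy for the sulfoxide syn elimination would be about +10 kcal/mol in place of +1.2 kcal/mol.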